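`C[c:11]1[n:5][cH:7][cH:2][n:3][n:6]1.C[C:8](C)=[CH2:9]>>C[C@:11]12[N:5]=[CH:7][C@H:2]([N:3]=[N:6]1)[C:8](C)(C)[CH2:9]2`

`C[c:11]1[n:5][cH:7][cH:2][n:3][n:6]1.C[C:8](C1CC1)=[CH2:9]>>C[C@:11]12[N:5]=[CH:7][C@H:2]([N:3]=[N:6]1)[C@@:8](C)(C1CC1)[CH2:9]2`

As drawn, from left to right, either reaction is a Diels-Alder reaction of an azine with an alkene or allene.

The single change between the two structures lies on the alkene: the methyl member has two methyl groups on C8, and in the cyclopropyl member a cyclopropyl group replaces one of them. C8 gains a bond in the reaction, and the changed group sits directly on that reacting carbon. The other alkene carbon, C9, carries two hydrogens. The azine is the same in both members: a triazine, a six-membered ring with three nitrogens. Its ring runs C11, N5, C7, C2, N3, N6, and a methyl group stands on C11. In both reactions two bonds form, C11-C9 and C2-C8, and none breaks as drawn. C9-C8 drops to a single bond, as do the ring bonds C11-N6, N3-C2, C11-N5 and C7-C2. N6-N3 and N5-C7 each rise to a double bond. Each product is bicyclic: C11 and C2 are bridgeheads joined by three two-atom bridges, N6-N3, N5-C7 and C9-C8. C11 keeps its methyl group, C2 keeps its hydrogen, and C8 keeps both of its groups.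

The numbers compared are electronic energies in the gas phase; no lower barrier is named where the two lie within 1.0 kcal/mol; the two barriers have the same kind of zero: the separated molecules; the energies at both levels rest on the geometries optimised at B3LYP-D3(BJ)/def2-SVP.

At B3LYP-D3(BJ)/def2-SVP the barrier is 17.6 kcal/mol for the methyl member and 16.1 kcal/mol for the cyclopropyl member, a gap of 1.5 kcal/mol with the cyclopropyl member as the lower.

For the methyl member the barrier at B3LYP-D3(BJ)/def2-TZVP is 21.6 kcal/mol, for the cyclopropyl member it is 20.5 kcal/mol, a gap of 1.1 kcal/mol with the cyclopropyl member as the lower.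

With the change of level the methyl member's barrier moves by +4.0 kcal/mol and the cyclopropyl member's by +4.4 kcal/mol; the gap, the cyclopropyl member's barrier less the methyl member's, goes from -1.5 kcal/mol to -1.1 kcal/mol: a move of 0.4 kcal/mol.

Among 406 counted pairs that 314 reactions of the class form, the median size of a barrier's move is 4.3 kcal/mol, that of a gap's move 0.6 kcal/mol; 1.3 kcal/mol or less is the move of eight gaps in ten; the order that is called at B3LYP-D3(BJ)/def2-SVP, in 254 pairs, stands at B3LYP-D3(BJ)/def2-TZVP in 203, is turned round in none and is too close to call in 51; the count takes in this pair too.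

With a further pair of the class in view, what the gap is at B3LYP-D3(BJ)/def2-SVP serves as the estimate at B3LYP-D3(BJ)/def2-TZVP, and eight of ten stay within 1.3 kcal/mol of that; a barrier by itself moves by 4.3 kcal/mol in the median, at least twice as far as a gap (0.6 kcal/mol); what is counted is what the change of level does to a pair's gap, not the error of either level.

The gap of this pair moves by 0.4 kcal/mol, which lies within the 1.3 kcal/mol that covers eight cases of ten; and the order stands: the lower barrier is the cyclopropyl member's at B3LYP-D3(BJ)/def2-SVP and at B3LYP-D3(BJ)/def2-TZVP.

How often such an estimate holds was counted on some computed cases of the class; for further cases it may hold less often.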